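A: Take `Cn1cc(C(c2ccc(cc2)Cl)=O)cc1/[CH:9]=[CH:5]/C(O)=O.[CH:7]1=[CH:8][CH:4]=[CH:6]C1.c1(cc(cc(C(F)(F)F)c1)NC(=S)Nc1cc(C(F)(F)F)cc(c1)C(F)(F)F)C(F)(F)F>>c1(Cl)ccc(cc1)C(=O)c1cn(C)c(c1)[C@H:9]1[C@@H:7]2[CH:8]=[CH:4][C@H:6]([C@@H:5]1C(=O)O)C2.c1c(cc(C(F)(F)F)cc1C(F)(F)F)NC(=S)Nc1cc(cc(C(F)(F)F)c1)C(F)(F)F` and look at the reacting carbons. In the substrate, C5 carries the carboxylic acid group and C9 carries the pyrrole ring. The nitrogen of that ring bears a methyl group, and another ring carbon bears a chlorobenzoyl group.

B: And the cyclopentadiene?

A: C7 and C6 are the ring carbons joined to the methylene group, and each otherwise carries one hydrogen. C7-C8 and C4-C6 are drawn as double bonds, with the single bond C8-C4 between them.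

B: What about the diaryl thiourea?

A: It is drawn unchanged on both sides of the arrow. Each of its aryl rings carries two trifluoromethyl groups, and each of its nitrogens carries a hydrogen.

B: The substrate has carbonyl groups. What is the thiourea doing beside them?

A: The drawn structures leave that open.

Read left to right, the step is a Diels-Alder reaction of an unsaturated carbonyl compound with a thiourea beside it.

B: Then what has to change?

A: C9-C7 and C5-C6 are the new bonds. C9-C5 becomes single. C7-C8 turns into a single bond, C4-C6 turns into a single bond, and C8-C4 rises to a double bond.

B: So is C9, on the pyrrole side, or C5, on the acid side, the carbon with the shorter new bond at the transition state?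

A: In the optimised structure, C9-C7 at the saddle, 2.11 Å, is shorter than C5-C6, 2.27 Å.

B: And the same two bonds in the product?

A: The product has C9-C7 measuring 1.57 Å at the path's end and a C5-C6 distance of 1.57 Å at the product end.

B: How much bonding is there between those atoms at the saddle point?

A: Here bond orders are Wiberg's, from GFN2-xTB. The new bonds carry a bond order of 0.37 for C9-C7 at the saddle point and a bond order of 0.27 for C5-C6.

B: What do the bonds within each partner look like at that point?

A: The alkene bond of the substrate has a bond order of 1.36 for C9-C5. The cyclopentadiene ring carries a bond order of 1.42 for C7-C8, a bond order of 1.42 for C8-C4 and a bond order of 1.46 for C4-C6.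

B: How large is the barrier?

A: The measure is gas-phase electronic energy, from the starting minimum; in that minimum the molecules lie together as one complex. The coordinates and energies were taken from a neural network potential named OrbMol v2. The potential approximates ωB97M-V with def2-TZVPD. A small network taught on related steps at the potential's target DFT level corrected geometries and energies alike. In the calculation, the step has a 19.7 kcal/mol barrier. Just one starting conformer and arrangement of the partners was followed.

B: And what is the energy of the step overall?

A: The computed figure for the step as drawn is a -18.5 kcal/mol reaction energy, from the first minimum to the last, with the products together as one complex. Not drawn is a hydrogen bond at all three points, from a hydrogen on nitrogen of the diaryl thiourea to a carbonyl oxygen (two bonds from C5). Not drawn is a hydrogen bond at all three points, from another hydrogen on nitrogen of the diaryl thiourea to a carbonyl oxygen (two bonds from C5). The carbonyl group on the alkene lies under the diene (endo), and the other approach is not told here.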